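I start with the groups on and next to the reacting atoms, as drawn: `CC(C)/[CH:2]=[S+:3]/[O-:8].C[C:5](C(F)F)=[CH2:4]>>CC(C)[C@@H:2]1[S:3][O:8][C@@:5](C)(C(F)F)[CH2:4]1`. As drawn, from left to right, this step is a 1,3-dipolar cycloaddition of a sulfine (a thiocarbonyl oxide) to an alkene. This sulfine has two forms, and this step starts from the one with the larger group on carbon across from the oxygen; its barrier and reaction energy count from that form alone. In the sulfine, C2 carries an isopropyl group and one hydrogen and is double-bonded to S3. S3 bears the formal positive charge, and O8, bonded to S3, bears the formal negative charge. In the alkene, C4 is a methylene end, and C5 holds a methyl group and a difluoromethyl group, with both fluorines on the one carbon attached to C5. Two new bonds form: C2-C4 forms between the carbon with the isopropyl group and the methylene end, and O8-C5 forms between the oxygen and the carbon with the methyl and difluoromethyl groups. C2-S3 drops to a single bond, and C4-C5 drops to a single bond. In the product, C2, S3, O8, C5 and C4 make up a five-membered ring, with sulfur and oxygen as neighbours and no formal charge on either. C2 and C5 are stereocentres there, each drawn with a defined configuration. Every barrier here is an electronic energy at B3LYP-D3(BJ)/def2-SVP; the zero of every barrier is the separated molecules; a solvent model enters by single points alone, on the geometries optimised in the gas phase. For this step the calculation gives a barrier of 4.8 kcal/mol in the gas phase and of 7.7 kcal/mol in a conductor-like polarizable continuum model of acetonitrile; the shift with the change of medium is +2.9 kcal/mol. Taking the 492 counted steps of the class together, the median shift of the barrier is +2.5 kcal/mol; eight of ten lie between +1.2 kcal/mol and +3.6 kcal/mol; this step, itself counted, lies within that span. Where a further step of this class comes in, to get the barrier in the conductor-like model of acetonitrile, add 2.5 kcal/mol to the one in the gas phase, plus or minus 1.3 kcal/mol, the span's greatest distance from the median; the margin speaks of the shift alone and leaves open whether the continuum model is right; more than half of the median shift is margin here (1.3 kcal/mol of 2.5 kcal/mol): the direction carries to a further step, the size much less so. For the step at hand, 4.8 kcal/mol plus 2.5 kcal/mol gives 7.3 kcal/mol; the calculation in the conductor-like model of acetonitrile gives 7.7 kcal/mol; the gap, 0.4 kcal/mol, lies inside the margin; with nothing added the gap would be 2.9 kcal/mol. A basis as small as def2-SVP describes oxidised sulfur poorly. With the geometries unchanged, a better level, ωB97M-V/def2-TZVP, gives this step a gas-phase barrier of 16.3 kcal/mol.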